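Let us look at the ring as drawn, `CC[C:1]1=[CH:5][CH2:8][C:7](=O)[O:4][C@@H:3]1C`. It holds six atoms, and an ester group sits inside it. C3 carries a methyl group and a hydrogen, and it is bonded to the ester oxygen O4. Next to C3 stands C1, which bears an ethyl group and a double bond to C5. From C5 we step to the methylene carbon C8, and C8 is joined to the carbonyl carbon C7, which closes the ring back to O4.

Now we draw the arrows. C8-C7 breaks and C3-O4 breaks, and C7 leaves with O4 as carbon dioxide, `O=[C:7]=[O:4]`. O4-C7 rises to a double bond. C8-C5 rises to a double bond, C1-C3 rises to a double bond, and C5-C1 drops to a single bond. Both paths change this one set of bonds. The difference lies in the geometry about C1-C3 in the diene, and the paths go by the names of their products: the Z-alkene path ends at `C=C/C(=C\C)CC`, the E-alkene path at `C=C/C(=C/C)CC`.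

What might we expect from the structures alone? The forecaster reasoned that the ring would hold the emerging diene with C3 facing C8. It reasoned that the methyl group and the hydrogen on C3 would take an inside and an outside position. A methyl group inside should press on C8 and its hydrogens, while a methyl group outside should stay free of that contact. The forecaster reasoned that the inside methyl would give the Z-alkene and the outside methyl the E-alkene. The forecaster thought that the ethyl group on C1 would act alike in both. The forecaster expected that the E-alkene path would have the lower barrier, and that the inside methyl would carry a penalty of a definite size.

Barriers are counted from the reactant at its lowest located minimum; unless something else is named they are given in electronic energy, in the gas phase, at ωB97M-V/def2-TZVP//B3LYP-D3(BJ)/def2-SVP. Take the direction of the gap: the blind forecast that the E-alkene path would have the lower barrier holds: the barrier in electronic energy above the reactant at its lowest located minimum at ωB97M-V/def2-TZVP//B3LYP-D3(BJ)/def2-SVP in the gas phase on the E-alkene path, 42.9 kcal/mol, is lower than that on the Z-alkene path, 50.7 kcal/mol. The blind forecast of 3.0 kcal/mol for the gap by which the E-alkene path would lie below the other, both barriers taken in electronic energy above the reactant at its lowest located minimum at ωB97M-V/def2-TZVP//B3LYP-D3(BJ)/def2-SVP in the gas phase, came out 4.8 kcal/mol too small.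

Let us now draw each saddle point on the board and write in the distances of the two breaking bonds. The Z-alkene structure shows C8-C7 at 1.78 Å and C3-O4 at 2.24 Å at the Z-alkene transition state. To ask how far each bond has come we need a measure, and the bond orders are of Wiberg's kind, in the IAO basis, at B3LYP-D3(BJ)/def2-SVP. Read that way, C3-O4 is further along than C8-C7 at the Z-alkene transition state. Moving across the board to the other saddle point, we write down C8-C7 at 1.75 Å and C3-O4 at 2.22 Å at the E-alkene transition state. We read its bonds in that manner, and at the E-alkene transition state, C3-O4 is further along than C8-C7.

Now we hold the two drawings side by side. The two paths are about the same in the C3-O4 distance, the share of its change in bond order that C8-C7 has made and the share of its change in bond order that C3-O4 has made, all at the transition state. As for where each saddle point lies, the transition state is central in both paths.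

Back to the two barriers. The E-alkene path is favoured over the Z-alkene path, of the paths computed. Put in numbers, the barrier in electronic energy above the reactant at its lowest located minimum at ωB97M-V/def2-TZVP//B3LYP-D3(BJ)/def2-SVP in the gas phase of the Z-alkene path lies 7.8 kcal/mol above that of the E-alkene path.

What of the products, the separate diene and carbon dioxide? The reaction energy in electronic energy between the separate, relaxed molecules of the two sides at ωB97M-V/def2-TZVP//B3LYP-D3(BJ)/def2-SVP in the gas phase on the E-alkene path, 5.0 kcal/mol, and that on the Z-alkene path, 5.9 kcal/mol, are about the same.

One more pair of barriers goes on the board. The barrier in electronic energy above the reactant at its lowest located minimum at B3LYP-D3(BJ)/def2-SVP in the gas phase on the Z-alkene path, 43.9 kcal/mol, is higher than that on the E-alkene path, 36.9 kcal/mol.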